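Groups at the reacting atoms, read off the drawing of `C=C[N:7]=[N+:6]=[N-:2].CCC(=O)/[CH:8]=[CH:1]\C>>C=C[N:7]1[N:6]=[N:2][C@H:8](C(=O)CC)[C@@H:1]1C`: a vinyl group on N7, a methyl group on C1, a propanoyl group on C8.

As drawn, from left to right, this step is a 1,3-dipolar cycloaddition of an azide to an alkene.

The left side holds two molecules. `C=C[N:7]=[N+:6]=[N-:2]` is vinyl azide: a chain of three nitrogens, N7, N6 and N2, with N7 joined to a vinyl carbon and double bonds drawn from N7 to N6 and from N6 to N2. N6 carries a formal plus charge and N2 a formal minus charge. Its partner `C/[CH:1]=[CH:8]\C(=O)CC` is an open-chain ketone of six carbons. C8 is the alkene carbon joined to the carbonyl carbon, and the methyl group on C1 and the propanoyl group on C8 stand cis across the double bond C1-C8 as drawn.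

The right side is one molecule, `C=C[N:7]1[N:6]=[N:2][C@H:8](C(=O)CC)[C@@H:1]1C`, a triazoline with a five-membered ring of N7, N6, N2, C8 and C1. N7-C1 forms, joining the vinyl-bearing nitrogen to the methyl-bearing carbon. N2-C8 forms, joining the terminal nitrogen to the propanoyl-bearing carbon. No bond is gone outright on the product side: C1-C8 drops to a single bond, and N7-N6 drops to a single bond. The ring's one double bond joins N6 and N2, and both formal charges are gone. C1 and C8 are stereocentres in the product, with configurations as drawn.

By reaction energy is meant the difference between the separate, relaxed molecules of the two sides; both levels are run on one set of geometries, from B3LYP-D3(BJ)/def2-SVP; the comparison is of electronic energies in the gas phase.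

For this step the calculation gives a reaction energy of -19.8 kcal/mol at B3LYP/def2-SVP and of -27.4 kcal/mol at B3LYP-D3(BJ)/def2-SVP, a shift of -7.6 kcal/mol.

Among the 636 steps counted for this class, the median shift is -7.5 kcal/mol and eight of ten fall between -9.2 kcal/mol and -6.0 kcal/mol; this step is among those counted and lies inside that span.

For a further step of this class, its reaction energy at B3LYP/def2-SVP less 7.5 kcal/mol stands for the one at B3LYP-D3(BJ)/def2-SVP, give or take 1.7 kcal/mol (how far the span above reaches from its median); that margin is on the change of level alone.

On this step: -19.8 kcal/mol less 7.5 kcal/mol gives -27.3 kcal/mol; at B3LYP-D3(BJ)/def2-SVP the calculation gives -27.4 kcal/mol, 0.1 kcal/mol away, inside the margin.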